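In `C[C:9](=[O:4])[C@H:2](c1cccnc1)[SiH:3](C)C`, C2 carries three groups besides C9: a pyridine ring, a hydrogen and the silicon atom Si3, which bears two methyl groups and a hydrogen of its own. Its neighbour C9 is a carbonyl carbon with a methyl group and the oxygen O4. Si3 and O4 stand on adjacent carbon atoms, and C2 is a stereocentre. The Z-alkene path runs `C[C:9](=[O:4])[C@H:2](c1cccnc1)[SiH:3](C)C>>C/[C:9]([O:4][SiH:3](C)C)=[CH:2]/c1cccnc1`, and the E-alkene path starts from the same reactant and ends in `C/C(=C\c1cccnc1)O[SiH](C)C`. Nothing is added and nothing leaves, so the reactant and both products are isomers.

The two paths change the same four bonds. Si3-O4 forms and Si3-C2 breaks, while C2-C9 rises to a double bond and C9-O4 drops to a single bond. In each product C2 keeps its pyridine ring and its hydrogen, C9 keeps its methyl group, and Si3 keeps its two methyl groups and its hydrogen. C2 is a stereocentre in the reactant and a carbon of the double bond in each product. The fork lies in the arrangement about that double bond alone, and the paths go by the names of their products. For what comes next, the bond orders are of Wiberg's kind, in the IAO basis and the charges are IAO charges, at B3LYP-D3(BJ)/def2-SVP. Where does each transition state stand on its path? How far has the bond between silicon and C2 come on each path? How high is each barrier, and which path has the lower one?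

On the place of the saddle points, the transition state is central in both paths. Along the Z-alkene path, Si3-C2 stands at 58% of its change in bond order at the Z-alkene transition state. Along the E-alkene path, Si3-C2 stands at 52% of its change in bond order at the E-alkene transition state.

The heights of the two saddle points come next, and one convention serves for both: barriers are counted from the reactant at its lowest located minimum; unless something else is named they are given in electronic energy, in the gas phase, at ωB97M-V/def2-TZVP//B3LYP-D3(BJ)/def2-SVP. With the two paths set side by side, from the E-alkene path to the Z-alkene path the barrier in electronic energy above the reactant at its lowest located minimum at ωB97M-V/def2-TZVP//B3LYP-D3(BJ)/def2-SVP in the gas phase goes up by 5.3 kcal/mol, from 27.0 kcal/mol to 32.3 kcal/mol. On these barriers, the E-alkene path is favoured over the Z-alkene path, of the paths computed.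

What sets the two saddle points apart? The bond leaving silicon is the place to start, and for Si3-C2, the share of its change in bond order that Si3-C2 has made at the E-alkene transition state, 52%, is smaller than that at the Z-alkene transition state, 58%. The new bond to oxygen and the charges on the three atoms at the centre of the change are the next things to compare. The two paths are about the same in the share of its change in bond order that Si3-O4 has made, the charge on Si3, the charge on C2 and the charge on O4, all at the transition state.

Beyond the saddle points lie the two products, which differ only about their double bond. The reaction energy in electronic energy between the separate, relaxed molecules of the two sides at ωB97M-V/def2-TZVP//B3LYP-D3(BJ)/def2-SVP in the gas phase on the Z-alkene path, -11.5 kcal/mol, is lower than that on the E-alkene path, -8.9 kcal/mol.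

What do the barriers look like at the level used for the geometries? The barrier in electronic energy above the reactant at its lowest located minimum at B3LYP-D3(BJ)/def2-SVP in the gas phase on the E-alkene path, 29.7 kcal/mol, is lower than that on the Z-alkene path, 35.0 kcal/mol.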